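The bonds that have to be made and broken are read from the labelled atoms of `C[N+:8]([C-:1](C1CC1)[CH:9]=[CH2:7])=[CH2:5]>>C[N:8]1[C:1](C2CC2)=[CH:9][CH2:7][CH2:5]1`. The step drawn here, read from left to right, is a 1,5-electrocyclisation of a C-vinyl azomethine ylide. The one new bond is C5-C7, and it joins the two methylene ends of the reactant. N8-C5 drops to a single bond, C9-C7 drops to a single bond, and C1-C9 rises to a double bond. In the reactant, N8 carries the formal positive charge and a methyl group and is double-bonded to C5, while C1 carries the formal negative charge, stands between N8 and C9, and bears a cyclopropyl group. C9 has one hydrogen, and C5 and C7 have two each. The product carries no formal charges and has a five-membered ring of N8, C1, C9, C7 and C5. Every structure stays as optimised in the gas phase; a solvent model changes the energy alone; the zero of every barrier is the reactant at its lowest located minimum; one level serves throughout, B3LYP-D3(BJ)/def2-SVP, and the energies are electronic. This step has a barrier of 12.6 kcal/mol in a conductor-like polarizable continuum model of acetonitrile and one of 12.2 kcal/mol in the SMD (solvation model based on density) continuum model of acetonitrile; that makes a shift of -0.4 kcal/mol. In the class as counted, 169 steps, the median shift of the barrier is -0.5 kcal/mol; eight of ten lie between -0.6 kcal/mol and -0.3 kcal/mol; this step is one of the counted; it lies within that span. If a further step of this class is in question, its barrier in the conductor-like model of acetonitrile less 0.5 kcal/mol stands for the one in the SMD model of acetonitrile, the margin being 0.2 kcal/mol, the farthest that the span runs from its median; what the margin covers is the shift's spread among the counted steps, not a model's error. For the step at hand, 12.6 kcal/mol less 0.5 kcal/mol gives 12.1 kcal/mol, and the calculation in the SMD model of acetonitrile has 12.2 kcal/mol, and that leaves 0.1 kcal/mol, inside the margin; with nothing taken off the gap would be 0.4 kcal/mol.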